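Let us look at the groups in `CC[N:9]=[N+:5]=[N-:6].COC(=O)O[CH:8]=[C:2](C)C>>CC[N:9]1[N:5]=[N:6][C:2](C)(C)[C@H:8]1OC(=O)OC`: C8 carries the oxygen of the carbonate group and one hydrogen, C2 carries two methyl groups, and N9 carries the ethyl group. The bonds N9-C8 and N6-C2 form, and a ring of five atoms closes through N5. C8-C2 and N9-N5 each drop to a single bond.

As drawn, from left to right, this step is a 1,3-dipolar cycloaddition of an azide to an alkene.

How high should the climb be? The forecaster reasoned that the oxygen on C8 would make C2 the nucleophilic carbon. It reasoned that N6 would pair with C2 and N9 with C8, and that this matching would trim the barrier. The forecaster argued that the two methyl groups on C2 would push the other way. It also thought that the lack of strong activation on either partner would make the step sluggish. For the whole reaction, the forecaster reasoned that two pi bonds would be traded for two new single bonds at a clear gain. It assumed that the methyl groups and the carbonate group would take back part of that gain.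

Now we need energies. The level is ωB97M-V/def2-TZVP//B3LYP-D3(BJ)/def2-SVP in the gas phase, the energies are given in electronic energy and a barrier is counted from the separated molecules, unless something else is named. The calculation gives a barrier that comes to 20.2 kcal/mol in electronic energy above the separated molecules at ωB97M-V/def2-TZVP//B3LYP-D3(BJ)/def2-SVP in the gas phase. The blind forecast of 23.0 kcal/mol for the barrier in electronic energy above the separated molecules at ωB97M-V/def2-TZVP//B3LYP-D3(BJ)/def2-SVP in the gas phase proved 2.8 kcal/mol too high.

What if we begin the count elsewhere, at the minimum on the reactant end of the path? Then we have a barrier that comes to 25.0 kcal/mol in electronic energy above the complex of the two partners at ωB97M-V/def2-TZVP//B3LYP-D3(BJ)/def2-SVP in the gas phase. We can put the same question to the method that made the geometries.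

Counted from the complex of the two partners the barrier in electronic energy at B3LYP-D3(BJ)/def2-SVP in the gas phase is 7.4 kcal/mol higher than counted from the separated molecules. One caution: in a basis of this size each partner borrows the other's basis functions once the two are close, which lowers the complex and the transition state by a few kcal/mol against the separated molecules (basis-set superposition).

Now we hold the structures still and change the method. Side by side, one set of structures, the saddle point and the minima on both sides as optimised at B3LYP-D3(BJ)/def2-SVP, gives a barrier in electronic energy above the separated molecules in the gas phase of 13.1 kcal/mol at B3LYP-D3(BJ)/def2-SVP, 17.2 kcal/mol at M06-2X/6-31G(d), 23.1 kcal/mol at M06-2X/def2-TZVP, 13.5 kcal/mol at PBE0-D3(BJ)/def2-SVP and 20.2 kcal/mol at ωB97M-V/def2-TZVP. Line by line, going from B3LYP-D3(BJ)/def2-SVP to M06-2X/6-31G(d)//B3LYP-D3(BJ)/def2-SVP, in electronic energy in the gas phase, raises the barrier, counted from the separated molecules, by 4.1 kcal/mol. Next, going from B3LYP-D3(BJ)/def2-SVP to M06-2X/def2-TZVP//B3LYP-D3(BJ)/def2-SVP, in electronic energy in the gas phase, raises the barrier, counted from the separated molecules, by 10.0 kcal/mol. For the remaining pair, going from B3LYP-D3(BJ)/def2-SVP to PBE0-D3(BJ)/def2-SVP//B3LYP-D3(BJ)/def2-SVP, in electronic energy in the gas phase, moves the barrier, counted from the separated molecules, by 0.4 kcal/mol: the two values count as about the same.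

Where does the step lead? The step has a reaction energy of -36.6 kcal/mol in electronic energy between the separate, relaxed molecules of the two sides at ωB97M-V/def2-TZVP//B3LYP-D3(BJ)/def2-SVP in the gas phase. On the energy of the whole step, the blind forecast of -26.0 kcal/mol for the reaction energy in electronic energy between the separate, relaxed molecules of the two sides at ωB97M-V/def2-TZVP//B3LYP-D3(BJ)/def2-SVP in the gas phase proved 10.6 kcal/mol too high. The path has a reaction energy of -31.8 kcal/mol in electronic energy between the minima at the two ends of the path at ωB97M-V/def2-TZVP//B3LYP-D3(BJ)/def2-SVP in the gas phase. We also have a reaction energy of -25.2 kcal/mol in electronic energy between the minima at the two ends of the path at B3LYP-D3(BJ)/def2-SVP in the gas phase.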